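The forecaster's first thought on seeing the structures was a question: what would leave? I write the step down: `C[C@@H]1[C@@H](C=O)[C@@H:8]2[N:7]=[N:3][C@H:6]1[CH:2]=[N:5]2>>C[C@@H]1[C@@H](C=O)[CH:8]=[N:5][CH:2]=[CH:6]1.[N:3]#[N:7]`. As drawn, from left to right, this step is a retro-Diels-Alder loss of dinitrogen from the bicyclic adduct of an azine and an alkene.

The forecaster reasoned that departing dinitrogen would supply a very large driving force. It reasoned that the conjugated organic product would add to that push. The step should then be strongly exothermic.

I fix the atoms before going on. N3 and N7 form the azo bridge. N3 is bonded to C6, and N7 is bonded to C8. C6 and C8 are the two bridgeheads. N5 is bonded to C8 and carries a double bond to C2. C2 is bonded to C6. C6 also holds the ring carbon with the methyl group. C8 also holds the ring carbon with the aldehyde group. Remove N3 and N7 and a six-membered ring remains. Two bonds break: C6-N3 and N7-C8. C8-N5 rises to a double bond. C6-C2 rises to a double bond. N5-C2 drops to a single bond. N3-N7 rises to a triple bond. The methyl and aldehyde groups stay where they are.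

Now the rest of the forecast. A strongly exothermic step should pull the transition state toward the reactant side. The forecaster concluded that the transition state would be early. The forecaster argued that the lone pair on N5 could help C8 as N7-C8 lengthened. N7-C8 should then be the longer of the two bonds at the transition state. C6 would get less help, and C6-N3 should stay somewhat shorter. The forecaster judged that this loss of dinitrogen should cost less than the matching fragmentation of a hydrocarbon.

Now the calculation. I start with the two breaking bonds in the reactant. The optimised structure has C6-N3 measuring 1.51 Å at the reactant end of the path and N7-C8 measuring 1.51 Å.

I move to the saddle point, which has a single imaginary frequency of 508i cm-1. The geometry there contains C6-N3 measuring 1.86 Å at the transition state. The forecast of 2.05 Å for C6-N3 came out 0.19 Å too long. The other breaking bond appears as N7-C8 measuring 1.81 Å. The forecast of 2.25 Å for N7-C8 came out 0.44 Å too long. N7-C8 at the transition state, 1.81 Å, is shorter than C6-N3, 1.86 Å.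

Lengths are one measure. I want bond orders too. Bond orders are Wiberg bond orders in the IAO basis and charges are IAO charges, at B3LYP-D3(BJ)/def2-SVP. The saddle point carries C6-N3 with a bond order of 0.56 at the transition state and N7-C8 with a bond order of 0.58. Around the ring it has C6-C2 with a bond order of 1.25, C8-N5 with a bond order of 1.28 and N5-C2 with a bond order of 1.57. The departing pair of nitrogens has N3-N7 with a bond order of 2.34.

How far along is each breaking bond? C6-N3 stands at 41% of its change in bond order, and N7-C8 stands at 38% of its change in bond order. The two breaking bonds have made 39% of their change in bond order on average. The blind forecast that the transition state would be early holds: the saddle point is early.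

I check the two bonds against each other. At the transition state, C6-N3 and N7-C8 are about equally far along. The calculation assigns a synchronicity of 0.97 at the transition state. C6-N3 makes up 55% of the stretching of the two breaking bonds in the imaginary mode. Along the path the bonds change in one stage.

Last comes the energy. What follows is electronic energy at ωB97M-V/def2-TZVP on geometries from B3LYP-D3(BJ)/def2-SVP in the gas phase wherever nothing else is named, with each barrier counted from the reactant at its lowest located minimum. I take the two ends of the step, which lie at a -32.6 kcal/mol reaction energy in electronic energy between the separate, relaxed molecules of the two sides at ωB97M-V/def2-TZVP//B3LYP-D3(BJ)/def2-SVP in the gas phase. Between them the path crosses an 11.8 kcal/mol barrier in electronic energy above the reactant at its lowest located minimum at ωB97M-V/def2-TZVP//B3LYP-D3(BJ)/def2-SVP in the gas phase. The blind forecast of 24.0 kcal/mol for the barrier in electronic energy above the reactant at its lowest located minimum at ωB97M-V/def2-TZVP//B3LYP-D3(BJ)/def2-SVP in the gas phase came out 12.2 kcal/mol too high.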